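`C[BH-:2](C)[N+:6](c1cccc(Cl)c1)=[CH2:8]`

A: Start with what both reactions share. Boron B2 carries two methyl groups and the hydrogen H2, and it is bonded to N6, which holds the methylene carbon C8 by a double bond. N6 bears a formal positive charge and B2 a formal negative one. For the 3-chlorophenyl member the step is drawn `C[BH-:2](C)[N+:6](c1cccc(Cl)c1)=[CH2:8]>>C[B:2](C)[N:6](c1cccc(Cl)c1)[CH3:8]`, and for the (trimethylsilyl)methyl member it is drawn `C[Si](C)(C)C[N+:6]([BH-:2](C)C)=[CH2:8]>>C[Si](C)(C)C[N:6]([B:2](C)C)[CH3:8]`.

B: And what happens on those drawings?

A: H2 moves from B2 to C8. H2-C8 forms, B2-H2 breaks, and C8-N6 drops to a single bond. C8 ends as a methyl group on nitrogen, boron is left with three neighbours, and the formal charges are gone.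

B: Where does the one change sit?

A: On N6. One reaction has a chlorinated aryl ring there, the other a methylene carrying a trimethylsilyl group. N6 keeps its three neighbours through the step, and it is joined to both atoms that exchange H2. The varied group therefore stands next to the reacting atoms, on the nitrogen between them.

B: Then the questions are plain. Does the barrier move when that group is swapped? Is H2 at the same distance from C8 at each saddle point? Does the step end at the same energy?

A: Energies next, and for these unless something else is named, an energy here is an electronic energy at ωB97M-V/def2-TZVP on geometries from B3LYP-D3(BJ)/def2-SVP in the gas phase and a barrier is counted from the reactant at its lowest located minimum. In the calculation, from the 3-chlorophenyl member to the (trimethylsilyl)methyl member the barrier in electronic energy above the reactant at its lowest located minimum at ωB97M-V/def2-TZVP//B3LYP-D3(BJ)/def2-SVP in the gas phase goes up by 3.7 kcal/mol, from 24.9 kcal/mol to 28.6 kcal/mol.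

B: How far does that hang on the method?

A: Taken on the method of the geometries alone, the barrier in electronic energy above the reactant at its lowest located minimum at B3LYP-D3(BJ)/def2-SVP in the gas phase for the (trimethylsilyl)methyl member, 29.5 kcal/mol, is higher than that for the 3-chlorophenyl member, 24.6 kcal/mol.

B: Now the saddle points. N6 carries the group, and N6 is joined to C8. How long is H2-C8 at each saddle point?

A: H2-C8 at the transition state of the (trimethylsilyl)methyl member, 1.89 Å, is shorter than that bond at the transition state of the 3-chlorophenyl member, 1.95 Å.

B: And the bond on the boron side, B2-H2, the one that breaks? How far have the bonds come overall?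

A: For progress along the bonds, the bond orders are of Wiberg's kind, in the IAO basis, at B3LYP-D3(BJ)/def2-SVP. The two members are about the same in the B2-H2 distance, the mean share of their change in bond order that the two forming and breaking bonds have made and the synchronicity, all at the transition state. As for the position on the path, the transition state is early in both members.

B: Where does each step end?

A: Past the saddle point the path runs on to the product, and the reaction energy in electronic energy between the reactant and the product, each at its lowest located minimum at ωB97M-V/def2-TZVP//B3LYP-D3(BJ)/def2-SVP in the gas phase for the 3-chlorophenyl member, -38.5 kcal/mol, is lower than that for the (trimethylsilyl)methyl member, -31.5 kcal/mol.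

B: Now the H2-C8 distance at the transition state and the barrier: how do they go in this pair?

A: In this pair the lower barrier in electronic energy above the reactant at its lowest located minimum at ωB97M-V/def2-TZVP//B3LYP-D3(BJ)/def2-SVP in the gas phase goes with the longer H2-C8 distance at the transition state.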